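Start with the drawing of `COC/[CH:5]=[CH:1]\[O:6][CH2:8]/[CH:9]=[CH:7]/C`. O6 joins two unsaturated arms. On one side it is bonded to C1, which is double-bonded to C5, and C5 carries a methoxymethyl group. On the other side O6 is bonded to the methylene C8, then comes C9, double-bonded to C7, and C7 carries a methyl group. To reach `COC[C@H:5]([C@H:7](C)[CH:9]=[CH2:8])[CH:1]=[O:6]`, C5-C7 forms and O6-C8 breaks. C1-O6 rises to a double bond, giving the aldehyde, and C8-C9 rises to a double bond, giving the terminal vinyl group. C5-C1 drops to a single bond, and C9-C7 drops to a single bond. The reacting atoms form a ring of six atoms at the transition state, in a chair shape. C5 and C7 both become stereocentres in the product.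

How high is the barrier for this step? And which number does one mean by that phrase? A convention comes before any number: barriers are counted from the reactant at its lowest located minimum; unless something else is named they are given in electronic energy, in the gas phase, at ωB97M-V/def2-TZVP//B3LYP-D3(BJ)/def2-SVP. For the bare climb, the saddle point shows a barrier in electronic energy above the reactant at its lowest located minimum at ωB97M-V/def2-TZVP//B3LYP-D3(BJ)/def2-SVP in the gas phase that comes to 31.0 kcal/mol.

Now the kind of energy. Zero-point energy is the vibrational energy that a molecule keeps even at absolute zero. With it included, the calculation gives a barrier in electronic energy with zero-point energy above the reactant at its lowest located minimum at ωB97M-V/def2-TZVP//B3LYP-D3(BJ)/def2-SVP in the gas phase that comes to 29.8 kcal/mol. The next kind is a barrier in enthalpy above the reactant at its lowest located minimum at ωB97M-V/def2-TZVP//B3LYP-D3(BJ)/def2-SVP in the gas phase that comes to 29.1 kcal/mol. Then comes a barrier in free energy (harmonic, 1 atm) above the reactant at its lowest located minimum at ωB97M-V/def2-TZVP//B3LYP-D3(BJ)/def2-SVP in the gas phase that comes to 32.4 kcal/mol. What does the other treatment of the low modes give? The result is a barrier in free energy (low modes after Grimme, 1 atm) above the reactant at its lowest located minimum at ωB97M-V/def2-TZVP//B3LYP-D3(BJ)/def2-SVP in the gas phase that comes to 31.2 kcal/mol. With the other standard state, the computed value is a barrier in free energy (low modes after Grimme, 1 M) above the reactant at its lowest located minimum at ωB97M-V/def2-TZVP//B3LYP-D3(BJ)/def2-SVP in the gas phase that comes to 31.2 kcal/mol.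

Next, the same geometries with other methods. Side by side, the barrier in electronic energy above the reactant at its lowest located minimum in the gas phase, always with the saddle point and the minima on both sides as optimised at B3LYP-D3(BJ)/def2-SVP, comes to 24.2 kcal/mol at B3LYP-D3(BJ)/def2-SVP, 30.5 kcal/mol at M06-2X/6-311+G(d,p), 31.8 kcal/mol at M06-2X/def2-TZVP, 31.5 kcal/mol at ωB97X-D/def2-TZVP and 31.0 kcal/mol at ωB97M-V/def2-TZVP. Against the method of the geometry itself, three shifts can be quoted. Set against B3LYP-D3(BJ)/def2-SVP, M06-2X/6-311+G(d,p)//B3LYP-D3(BJ)/def2-SVP raises the barrier, counted from the reactant at its lowest located minimum, by 6.3 kcal/mol, both in electronic energy in the gas phase. Set against B3LYP-D3(BJ)/def2-SVP, M06-2X/def2-TZVP//B3LYP-D3(BJ)/def2-SVP raises the barrier, counted from the reactant at its lowest located minimum, by 7.7 kcal/mol, both in electronic energy in the gas phase. Set against B3LYP-D3(BJ)/def2-SVP, ωB97X-D/def2-TZVP//B3LYP-D3(BJ)/def2-SVP raises the barrier, counted from the reactant at its lowest located minimum, by 7.3 kcal/mol, both in electronic energy in the gas phase.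

What does a surrounding solvent model do to the climb? For toluene, going from the gas phase to a conductor-like polarizable continuum model of toluene at B3LYP-D3(BJ)/def2-SVP, in electronic energy, moves the barrier, counted from the reactant at its lowest located minimum, by 0.1 kcal/mol, which counts as about the same. Going from the gas phase to the SMD (solvation model based on density) continuum model of toluene at B3LYP-D3(BJ)/def2-SVP, in electronic energy, moves the barrier, counted from the reactant at its lowest located minimum, by 0.4 kcal/mol, which counts as about the same. For acetonitrile, going from the gas phase to a conductor-like polarizable continuum model of acetonitrile at B3LYP-D3(BJ)/def2-SVP, in electronic energy, moves the barrier, counted from the reactant at its lowest located minimum, by 0.1 kcal/mol, which counts as about the same. Going from the gas phase to the SMD (solvation model based on density) continuum model of acetonitrile at B3LYP-D3(BJ)/def2-SVP, in electronic energy, moves the barrier, counted from the reactant at its lowest located minimum, by 0.5 kcal/mol, which counts as about the same.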